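`COC(OC)[C:1]1=[CH:6][CH:3]=[CH:2][S:9][C:4]1(C)C`

C4 carries two methyl groups and stands in a six-membered ring between S9 and C1. C1 carries a carbon with two methoxy groups and one hydrogen. S9 has C2 as its other ring neighbour and carries no group of its own. C2, C3 and C6 each carry one hydrogen. The ring holds two carbon-carbon double bonds, C1-C6 and C3-C2.

The step is drawn as `COC(OC)[C:1]1=[CH:6][CH:3]=[CH:2][S:9][C:4]1(C)C>>COC(OC)[C:1](/[CH:6]=[CH:3]\[CH:2]=[S:9])=[C:4](C)C`. As drawn, from left to right, this step is a six-electron ring opening of a 2H-thiopyran, in which the bond from sulfur to the saturated ring carbon breaks, to an open-chain thiocarbonyl compound with a cis middle double bond. In the drawing S9-C4 breaks, S9-C2, C4-C1 and C6-C3 each rise to a double bond, and C1-C6 and C3-C2 each drop to a single bond.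

From the structures one would expect the electrons of the ring to shift along the chain in one motion as S9 left C4. The forecaster pictured C4 and S9 rotating as the chain opened. The forecaster reasoned that no intermediate would intervene and that the path would run in a single stage. The forecaster thought that the new carbon-sulfur double bond would be a poor trade for the ring. The closed ring should then be the more stable side, and the opening should be uphill. The forecaster concluded that the transition state would be late, with the S9-C4 distance already long. It reasoned that the uphill opening would make the barrier worse and that the easy stretch of the carbon-sulfur single bond would help.

What follows is electronic energy at B3LYP-D3(BJ)/def2-SVP in the gas phase wherever nothing else is named, with each barrier counted from the minimum at the reactant end of the path. By bond order is meant the Wiberg bond order in the IAO basis.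

Where does S9-C4 stand along the path? 4% into the stretch of the path in which the bonds change, the electronic energy at B3LYP-D3(BJ)/def2-SVP in the gas phase stands at 8.1 kcal/mol above the minimum at the reactant end of the path; S9-C4 is 2.00 Å long (bond order 0.88). Then, for the same bond, 51% into that stretch the energy stands at 23.3 kcal/mol; S9-C4 is 2.53 Å long (bond order 0.43).

The point at 51% of that stretch is not the path's end: its energy stands 2.6 kcal/mol above the minimum at the product end of the path. The calculation gives a reaction energy in electronic energy between the minima at the two ends of the path at B3LYP-D3(BJ)/def2-SVP in the gas phase that comes to 20.7 kcal/mol.

How high is the barrier? In the calculation the climb comes out as a barrier in electronic energy above the minimum at the reactant end of the path at ωB97M-V/def2-TZVP//B3LYP-D3(BJ)/def2-SVP in the gas phase that comes to 32.4 kcal/mol. The computed path itself shows a barrier in electronic energy above the minimum at the reactant end of the path at B3LYP-D3(BJ)/def2-SVP in the gas phase that comes to 24.2 kcal/mol. The blind forecast of 30.0 kcal/mol for the barrier in electronic energy above the minimum at the reactant end of the path at B3LYP-D3(BJ)/def2-SVP in the gas phase came out 5.8 kcal/mol too high.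

Where does the transition state lie? The transition state comes at 67% of the stretch of the path in which the bonds change. The blind forecast that the transition state would be late holds: judged by how far the bond change has come at the transition state, 77% (under 40% early, over 60% late), the transition state is late; the per cent of the stretch says where it lies on the way, which is another measure.

How many stages does the path have? The blind forecast that the path would run in one stage holds: the path has a single stage.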